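I begin with the neighbours of the turning bond in `O=C(N1[C@@H]2CC(C)(C)C[C@@](C1)(C)C2)c1c[c:1]([O:3]C)[c:8]([cH:2]c1)-[c:7]1[cH:4]ccn[c:5]1Cl`, compound P. Around C8-C7 of compound P, C2 bears a hydrogen, C1 bears a methoxy group, C4 bears a hydrogen and C5 bears a chlorine. I read the other drawing the same way: `[c:13]1([F:11])[c:15]([cH:14]cc(F)c1)-[c:18]1[c:10]([O:9]C)ccc([cH:17]1)C1=Nc2c(n(nc2C(C)(C)C)CCCO)C(=O)NC1`, compound Q. Around C18-C15 of compound Q, C13 bears a fluorine, C14 bears a hydrogen, C10 bears a methoxy group and C17 bears a hydrogen. Each shows the passage of two linked aromatic rings through a common plane.

What is alike comes first. In both drawings the turning bond joins aromatic carbons, and the benzene ring holding C8 or C18 carries a methoxy group at its edge. Energies and geometries were computed with a neural network potential, OrbMol v2.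

Now the difference at the bond. The chlorine on C5 sits on a pyridine ring, and C5 is bonded to the ring nitrogen. The fluorine on C13 sits on a benzene ring, with a further fluorine on the carbon opposite C15. These molecules differ in more than the groups next to the axis.

I look further out. In compound P, the ring carbon opposite C8 carries the carbonyl of an amide, and the amide nitrogen belongs to a bridged bicyclic amine. In compound Q, the ring carbon bonded to C17 carries an imine carbon, part of a ring fused to a pyrazole. That pyrazole holds a tertiary butyl group and a hydroxypropyl chain.

I walk compound P through the turn first. In the flat form of compound P C1 lines up with C4, and C2 with C5. The angle between the two ring planes of compound P reads 0° at the top of the barrier, against about 65° in the starting form and about 60° in the final form. On the edge where C1 of compound P faces C4, the closest contact at the top of the barrier is O3···H4 at 1.90 Å. Barriers count from the starting minimum, in gas-phase electronic energy. I read a barrier of 13.4 kcal/mol for compound P. One starting conformer of each molecule was followed. The end of compound P lies at 0.5 kcal/mol against the start, which counts as level.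

Compound Q takes its turn next, and I watch each edge as the rings pass. At the top of the barrier C10 of compound Q faces C14 and C17 faces C13. The angle between the two ring planes of compound Q goes from about 55° in the starting form to 0° at the top of the barrier and to about 55° in the final form. The torsion angle C10-C18-C15-C13 of compound Q measures 180° at the top of the barrier. Where C10 of compound Q passes C14, O9···H14 closes to 1.97 Å at the top of the barrier. Where C17 of compound Q passes C13, the nearest approach is H17···F11 at 1.92 Å. C18-C15 of compound Q reads 1.50 Å at the top of the barrier, against 1.48 Å in the starting form and 1.49 Å in the final form. The angle C18-C15-C14 of compound Q moves from 122° through 123° at the top of the barrier to 122°. I find a saddle point 7.3 kcal/mol above the start for compound Q. A single transition state was found for each molecule, and others may exist. The end minus the start of compound Q comes to 0.2 kcal/mol, and the two count as level. The potential approximates ωB97M-V/def2-TZVPD.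

Chlorine against fluorine, pyridine against benzene: which molecule pays the higher barrier? The barrier of compound P is 6.1 kcal/mol higher than that of compound Q.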